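In `C[c:2]1[cH:1]o[cH:3][c:8]1N>>C[C:2]1=[C:8](N)[CH:3]2O[CH:1]21` the bond to be made is C3-C1, and C8-C3, C2-C1 and C8-C2 are the ring bonds to be rewritten. Sorted by what happens to the bonds, this step stands with steps that start from one molecule, from a public data set, recomputed alike, in which likewise a carbon-carbon bond forms, an aromatic carbon-carbon bond becomes a double bond, two aromatic carbon-carbon bonds become single bonds and two aromatic carbon-oxygen bonds become single bonds. The class takes in which changing bonds share an atom and leaves out all else in a structure; in size the members go up to 10 non-hydrogen atoms.

The reactant is a furan, a five-membered aromatic ring of four carbons and one oxygen. Going round it, the oxygen is bonded to C1 and C3, C1 to C2, C3 to C8, and C2 to C8. C1 and C3 each carry one hydrogen. C2 carries a methyl group and C8 carries an amino group. C1 and C3 have no bond between them in the furan, and the oxygen bridges them. The new C3-C1 bond joins them across the ring. C8-C3 drops to a single bond, C2-C1 drops to a single bond, and C8-C2 rises to a double bond. The product is a fused bicyclic molecule: the new bond is shared by a three-membered ring of C1, C3 and the oxygen and a four-membered carbon ring of C1, C2, C8 and C3, which holds the double bond. C1 and C3 now each bear a hydrogen, the oxygen and one another, and the methyl and amino groups stand on the two ends of the double bond.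

On geometries from B3LYP-D3(BJ)/def2-SVP throughout: electronic energies in the gas phase, with barriers from the minimum at the reactant end of the path. At B3LYP-D3(BJ)/def2-SVP this step's barrier is 96.6 kcal/mol, at ωB97M-V/def2-TZVP 95.1 kcal/mol: a move by -1.5 kcal/mol. The 61 steps of its class computed alike show -2.3 kcal/mol in the median for that change, eight of ten between -3.2 kcal/mol and -1.2 kcal/mol: this step lies inside that span. Take the barrier at B3LYP-D3(BJ)/def2-SVP of a next step computed alike and add the median of its class; the barrier at ωB97M-V/def2-TZVP should lie within 1.1 kcal/mol of that: the sum lay that near in eight of ten or more of the steps counted. Taken as it is, this step's barrier at B3LYP-D3(BJ)/def2-SVP misses the one at ωB97M-V/def2-TZVP by 1.5 kcal/mol; adding the median gives 94.3 kcal/mol and leaves 0.8 kcal/mol: within the allowance. This step is itself among the 61 steps counted.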